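Which bonds change in the step `C[CH:2]=[C:6]=O.FC(F)(F)C=[C:1]=[O:5]>>C[C@@H:2]1[C:6](=O)[O:5]/[C:1]1=C/C(F)(F)F`, and how high is its barrier?

Two bonds have to be made: C2-C1 forms and C6-O5 forms. In the same step C2-C6 drops to a single bond and C1-O5 drops to a single bond, so no bond has to break entirely.

The atoms are read off the two ketenes. In `C[CH:2]=[C:6]=O` the terminal carbon C2 bears the methyl group and a hydrogen, and it is doubly bonded to the middle carbon C6, which holds a doubly bonded oxygen. In `[O:5]=[C:1]=CC(F)(F)F` the middle carbon C1 is doubly bonded to O5 on one side and, on the other, to the carbon that bears the trifluoromethyl group. The ketene with the methyl group offers its carbon-carbon double bond, and the ketene with the trifluoromethyl group offers its carbon-oxygen double bond. C6 keeps the double bond to its own oxygen, and C1 keeps the double bond to the carbon with the trifluoromethyl group. `C[C@@H:2]1[C:6](=O)[O:5]/[C:1]1=C/C(F)(F)F` is therefore a lactone with a four-membered ring, running C2, C6, O5, C1 and back to C2. C6 is the carbonyl carbon of that lactone, O5 is its ring oxygen, and C1 carries the double bond that stands outside the ring. C2 now holds four different groups: the methyl group, a hydrogen, C6 and C1.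

How high the barrier of this step stands is a question for the calculation. No structure was relaxed in a solvent: each number there rests on single points at the gas-phase geometries and is set against the gas phase; energies are electronic, at B3LYP-D3(BJ)/def2-SVP, the barrier counted from the complex of the two partners; 0.5 kcal/mol or less counts as about the same. The calculation finds a barrier of 16.0 kcal/mol in the gas phase for this step. C1 is the atom that receives C2, and C6 is the atom that receives O5. The conductor-like model lowers the barrier by 7.0 kcal/mol in acetonitrile and lowers it by 3.8 kcal/mol in toluene. SMD lowers the barrier by 6.9 kcal/mol in acetonitrile and lowers it by 2.9 kcal/mol in toluene. For toluene SMD leaves the barrier 0.9 kcal/mol above the conductor-like model's, the larger of the two gaps between the models. The charges are IAO charges. The labelled atoms are, as drawn, the carbons C2 and C6 of the ketene with the methyl group and the carbon C1 and oxygen O5 of the ketene with the trifluoromethyl group; at them C2-C1 forms, C6-O5 forms, C2-C6 drops to a single bond and C1-O5 drops to a single bond. At the transition state the labelled atoms bear 0.16 e more charge, signs aside, than at the reactant end of the path. In every 100 steps computed alike whose labelled atoms bear over 0.10 e more charge, signs aside, at the transition state, acetonitrile in the conductor-like model lowers the barrier in 64, raises it in 16 and leaves it about the same in 20: this step belongs to the 64 with the lower barrier; in SMD acetonitrile lowers this step's barrier.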